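`[CH:6]#[N+:2][S-:5].[CH:3]#[CH:1]`

Each dipole in this series is drawn as a chain of three atoms, C6, N2 and S5, with a triple bond from C6 to N2, a positive charge on N2 and a negative charge on S5. One group stands on C6, and that group is all that changes: hydrogen in `[CH:6]#[N+:2][S-:5]`, tert-butyl in `CC(C)(C)[C:6]#[N+:2][S-:5]`, phenyl in `[S-:5][N+:2]#[C:6]c1ccccc1`, methyl in `C[C:6]#[N+:2][S-:5]` and 4-methoxyphenyl in `COc1ccc([C:6]#[N+:2][S-:5])cc1`. The other reactant is acetylene in all five, `[CH:3]#[CH:1]`, with its two carbons labelled C3 and C1. N2 bears no group of its own, and S5 is bonded to N2 alone.

Which bonds change? The hydrogen member shows the labels in full: `[CH:6]#[N+:2][S-:5].[CH:3]#[CH:1]>>[cH:6]1[n:2][s:5][cH:1][cH:3]1`. C6-C3 forms and S5-C1 forms. The product is a ring of five atoms with sulfur and nitrogen side by side, and every member closes this same ring. The varied group therefore stands directly on an atom of a forming bond, and C6 lies two bonds from S5, where the other new bond forms.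

How do the members group as drawn? Hydrogen stands alone, with no further atom attached through it. Methyl and tert-butyl put a saturated carbon on C6, bearing three hydrogens in methyl and three methyl groups in tert-butyl. Phenyl and 4-methoxyphenyl put a carbon of a benzene ring on C6, and in 4-methoxyphenyl a methoxy group stands on the ring atom opposite that bond.

What should these groups do to the barrier? The forecaster reasoned that the barrier would depend mainly on what it costs to bend the dipole at C6. It reasoned that the hydrogen member would bend most cheaply and would have the lowest barrier. A methyl group should give a little electron density to the dipole and should take up a little room, and both should raise the barrier slightly. The tert-butyl group should donate about as much as methyl and should reach the incoming acetylene with its methyl groups, which should put it just above methyl. The forecaster expected that phenyl and 4-methoxyphenyl would carry the highest barriers because bending C6 out of line should give up part of their conjugation with the dipole. The forecaster thought that the methoxy group would raise the occupied orbitals of the dipole and would strengthen their interaction with the empty orbital of acetylene. That should bring the 4-methoxyphenyl member just below phenyl.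

How high are the barriers? The level is ωB97M-V/def2-TZVP//B3LYP-D3(BJ)/def2-SVP in the gas phase and the energies are given in electronic energy, unless something else is named; a barrier is counted from the separated molecules. The blind forecast that the barriers would rise in the order the hydrogen member, the methyl member, the tert-butyl member, the 4-methoxyphenyl member and the phenyl member stays open: the calculation does not settle it: in rising order of the barrier in electronic energy above the separated molecules at ωB97M-V/def2-TZVP//B3LYP-D3(BJ)/def2-SVP in the gas phase: the hydrogen member, 9.7 kcal/mol, and the tert-butyl member, 10.1 kcal/mol, and the phenyl member, 10.3 kcal/mol, and the methyl member, 10.4 kcal/mol, and the 4-methoxyphenyl member, 10.6 kcal/mol, about the same. The calculation finds a range of 0.9 kcal/mol between the lowest and the highest value of the barrier in electronic energy above the separated molecules at ωB97M-V/def2-TZVP//B3LYP-D3(BJ)/def2-SVP in the gas phase in the series.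

Does the energy of the whole reaction change from member to member? Hydrogen on C6 comes with a reaction energy for the hydrogen member of -91.6 kcal/mol in electronic energy between the separate, relaxed molecules of the two sides at ωB97M-V/def2-TZVP//B3LYP-D3(BJ)/def2-SVP in the gas phase. With tert-butyl on C6 there is a reaction energy for the tert-butyl member of -86.7 kcal/mol in electronic energy between the separate, relaxed molecules of the two sides at ωB97M-V/def2-TZVP//B3LYP-D3(BJ)/def2-SVP in the gas phase. The phenyl group brings a reaction energy for the phenyl member of -88.1 kcal/mol in electronic energy between the separate, relaxed molecules of the two sides at ωB97M-V/def2-TZVP//B3LYP-D3(BJ)/def2-SVP in the gas phase. Methyl stands with a reaction energy for the methyl member of -87.1 kcal/mol in electronic energy between the separate, relaxed molecules of the two sides at ωB97M-V/def2-TZVP//B3LYP-D3(BJ)/def2-SVP in the gas phase. The remaining group, 4-methoxyphenyl, has a reaction energy for the 4-methoxyphenyl member of -87.1 kcal/mol in electronic energy between the separate, relaxed molecules of the two sides at ωB97M-V/def2-TZVP//B3LYP-D3(BJ)/def2-SVP in the gas phase.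

Next comes the transition state itself. By bond order is meant the Wiberg bond order in the IAO basis, by charge the IAO charge, at B3LYP-D3(BJ)/def2-SVP. Where on the path does it stand? The transition state is early in all five members.

How far has each new bond come there, and do the two keep pace? With hydrogen on C6, C6-C3 has made 19% of its change in bond order at the transition state of the hydrogen member, and S5-C1 has made 16% of its change in bond order. At the transition state of the hydrogen member, C6-C3 and S5-C1 are about equally far along. With tert-butyl, C6-C3 has made 19% of its change in bond order at the transition state of the tert-butyl member, and S5-C1 has made 17% of its change in bond order. With phenyl, C6-C3 has made 20% of its change in bond order at the transition state of the phenyl member, and S5-C1 has made 18% of its change in bond order. C6-C3 and S5-C1 are about equally far along at the transition state of the tert-butyl member, and at the transition state of the phenyl member, C6-C3 and S5-C1 are about equally far along. With methyl, C6-C3 has made 19% of its change in bond order at the transition state of the methyl member, and S5-C1 has made 17% of its change in bond order. With 4-methoxyphenyl, C6-C3 has made 20% of its change in bond order at the transition state of the 4-methoxyphenyl member, and S5-C1 has made 18% of its change in bond order. At the transition state of the methyl member, C6-C3 and S5-C1 are about equally far along, and at the transition state of the 4-methoxyphenyl member, C6-C3 and S5-C1 are about equally far along.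

What charges do the reacting atoms carry at that point? C6 is the atom that bears the varied group. In rising order of the charge on C6 at the transition state: the hydrogen member, -0.05 e; the 4-methoxyphenyl member, 0.11 e, and the phenyl member, 0.11 e, and the tert-butyl member, 0.11 e, and the methyl member, 0.13 e, about the same. S5 stands at the other end of the dipole. In rising order of the charge on S5 at the transition state: the methyl member, -0.01 e, and the tert-butyl member, -0.01 e, about the same; the 4-methoxyphenyl member, 0.02 e, and the hydrogen member, 0.02 e, and the phenyl member, 0.03 e, about the same.

And the two carbons of acetylene, the same in every member as drawn? With hydrogen on C6 they show C3 with a charge of -0.22 e at the transition state of the hydrogen member and C1 with a charge of -0.18 e. With tert-butyl they show C3 with a charge of -0.24 e at the transition state of the tert-butyl member and C1 with a charge of -0.18 e. With phenyl they show C3 with a charge of -0.23 e at the transition state of the phenyl member and C1 with a charge of -0.18 e. With methyl they show C3 with a charge of -0.24 e at the transition state of the methyl member and C1 with a charge of -0.18 e. With 4-methoxyphenyl they show C3 with a charge of -0.24 e at the transition state of the 4-methoxyphenyl member and C1 with a charge of -0.18 e.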